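Bonds to make and break in `C/[N+:8]([O-:6])=[CH:1]/c1cccc(Cl)c1.CC(=O)[C:9]#[CH:3]>>CC(=O)[C:9]1=[CH:3][O:6][N:8](C)[C@@H:1]1c1cccc(Cl)c1`: C1-C9 and O6-C3 form, and no bond drawn in the reactants breaks outright. C1-N8 drops to a single bond. The triple bond C9-C3 ends up double in the product, inside the new ring. Reading the drawing for myself: the left molecule has a positive nitrogen, N8, with the methyl group on it and a negative O6 attached. C1 carries one hydrogen and the chlorophenyl ring. The right molecule is a terminal alkyne, with the acetyl group on C9 and a hydrogen on C3. So C1 ends up bonded to C9 and O6 to C3, and the product is a neutral five-membered ring running C1, C9, C3, O6, N8. As drawn, from left to right, this step is a 1,3-dipolar cycloaddition of a nitrone to an alkyne.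

Where the structures come from: the saddle point and the minima on both sides were optimised at B3LYP-D3(BJ)/def2-SVP, and every other level here is a single point on those structures. At the saddle point the reacting atoms form a ring of five atoms. Open questions for later me: how high is the barrier at the geometry's own level? What does each other level give for it? And how far from the geometry's own number does each of them land?

The level is B3LYP-D3(BJ)/def2-SVP in the gas phase, the energies are given in electronic energy and a barrier is counted from the separated molecules, unless something else is named. Crossing the saddle point takes a barrier of 4.2 kcal/mol at B3LYP-D3(BJ)/def2-SVP in the gas phase, in electronic energy, above the separated molecules. Now the other levels, starting with the one that shares its basis set with the geometry's own level, then the remaining names one after another. That first one gives a barrier of 14.3 kcal/mol at B3LYP/def2-SVP//B3LYP-D3(BJ)/def2-SVP in the gas phase, in electronic energy, above the separated molecules. Next on the list comes a barrier of 5.5 kcal/mol at M06-2X/6-31G(d)//B3LYP-D3(BJ)/def2-SVP in the gas phase, in electronic energy, above the separated molecules. The third name brings a barrier of 6.3 kcal/mol at PBE0-D3(BJ)/def2-TZVP//B3LYP-D3(BJ)/def2-SVP in the gas phase, in electronic energy, above the separated molecules. The list closes with a barrier of 8.1 kcal/mol at ωB97M-V/def2-TZVP//B3LYP-D3(BJ)/def2-SVP in the gas phase, in electronic energy, above the separated molecules.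

Now the two ends of the path, product against reactants, in the same order. The geometry's own level has a reaction energy of -53.2 kcal/mol at B3LYP-D3(BJ)/def2-SVP in the gas phase, in electronic energy, between the separate, relaxed molecules of the two sides. The step then shows a reaction energy of -44.9 kcal/mol at B3LYP/def2-SVP//B3LYP-D3(BJ)/def2-SVP in the gas phase, in electronic energy, between the separate, relaxed molecules of the two sides. Next I note a reaction energy of -59.3 kcal/mol at M06-2X/6-31G(d)//B3LYP-D3(BJ)/def2-SVP in the gas phase, in electronic energy, between the separate, relaxed molecules of the two sides. The third entry is a reaction energy of -54.9 kcal/mol at PBE0-D3(BJ)/def2-TZVP//B3LYP-D3(BJ)/def2-SVP in the gas phase, in electronic energy, between the separate, relaxed molecules of the two sides. To close the list, there is a reaction energy of -54.7 kcal/mol at ωB97M-V/def2-TZVP//B3LYP-D3(BJ)/def2-SVP in the gas phase, in electronic energy, between the separate, relaxed molecules of the two sides.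

Back to the saddle point, for the last open question, with each barrier set against the geometry's own number and the levels kept in the same order. For the first name, with B3LYP-D3(BJ)/def2-SVP as the reference, B3LYP/def2-SVP//B3LYP-D3(BJ)/def2-SVP gives a barrier, counted from the separated molecules, that is 10.1 kcal/mol higher, in electronic energy in the gas phase. Turning to the second, with B3LYP-D3(BJ)/def2-SVP as the reference, M06-2X/6-31G(d)//B3LYP-D3(BJ)/def2-SVP gives a barrier, counted from the separated molecules, that is 1.3 kcal/mol higher, in electronic energy in the gas phase. For the third, with B3LYP-D3(BJ)/def2-SVP as the reference, PBE0-D3(BJ)/def2-TZVP//B3LYP-D3(BJ)/def2-SVP gives a barrier, counted from the separated molecules, that is 2.1 kcal/mol higher, in electronic energy in the gas phase. And for the final name on my list, with B3LYP-D3(BJ)/def2-SVP as the reference, ωB97M-V/def2-TZVP//B3LYP-D3(BJ)/def2-SVP gives a barrier, counted from the separated molecules, that is 3.9 kcal/mol higher, in electronic energy in the gas phase.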